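`C[CH:4](C)/[C:8]([C-:3]=[NH2+:7])=[N:9]/N`

Which bonds change in this step, and what barrier does it have in two kinds of calculation?

In the reactant, C8 carries an isopropyl group, a carbon C3 with a formal negative charge, and a double bond to N9, which bears an amino group: `C[CH:4](C)/[C:8]([C-:3]=[NH2+:7])=[N:9]/N>>C[CH:4](C)[C:3](=[C:8]=[N:9]N)[NH2:7]`. The steps of one class all share one pattern of changing bonds between the same elements; in this step a carbon-carbon bond forms, a carbon-carbon bond breaks, a carbon-carbon single bond becomes a double bond and a carbon-nitrogen double bond becomes a single bond; the members are steps that start from one molecule, taken from a public data set and computed anew. In the steps of one class the same bonds change and the same ones share an atom; the members have at most 10 non-hydrogen atoms.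

C3 bears no hydrogen and is joined to C8 by a single bond and to N7 by a double bond; N7 has two hydrogens and a formal positive charge. C4 is the methine carbon of the isopropyl group, with two methyl groups and one hydrogen on it, and its remaining bond runs to C8. In this step the isopropyl group shifts from C8 to the neighbouring carbon: C4-C8 breaks and C4-C3 forms. C3-N7 drops to a single bond, and C3-C8 rises to a double bond. At the saddle point C3, C4 and C8 form a three-membered ring, with N7 and N9 outside it. The product carries no formal charges: C8 now has double bonds to both C3 and N9, and C3 bears the isopropyl group and an amino group built on N7.

Barriers from the minimum at the reactant end of the path, in electronic energy, in the gas phase, on geometries optimised at B3LYP-D3(BJ)/def2-SVP. +0.6 kcal/mol: by so much this step's barrier moves from B3LYP/def2-SVP, 45.4 kcal/mol, to B3LYP-D3(BJ)/def2-SVP, 46.0 kcal/mol. Its class, 137 steps computed alike, has a median of +0.2 kcal/mol for that change, with eight of ten from -0.4 kcal/mol to +0.6 kcal/mol: this step lies at the upper edge of that span. A small median move, +0.2 kcal/mol: the allowance is what to mind; for a next step of this class computed alike, add the class's median to its barrier at B3LYP/def2-SVP and allow 0.6 kcal/mol either way for the barrier at B3LYP-D3(BJ)/def2-SVP: in the class itself that held for eight of ten or more of the steps. Taken as it is, this step's barrier at B3LYP/def2-SVP misses the one at B3LYP-D3(BJ)/def2-SVP by 0.6 kcal/mol; with the median added the sum reads 45.6 kcal/mol and misses by 0.4 kcal/mol: within the allowance. This step is one of the 137 steps counted.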